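The forecaster could see the two drawn structures, the list of bonds that change, and the method and medium asked for; no energy, no distance and no bond order from the calculation was at hand. The reactant `C[O:4][C@@H:6](O)[C@@H:5]1C[O:3]1` carries a three-membered ring made of O3, C5 and a methylene carbon. Outside that ring, C5 is joined to C6, which bears a hydroxyl group and the methoxy oxygen O4. The product `C[O:4][C@@H:5]1C[O:3][C@@H:6]1O` holds a four-membered ring in which O3 is bonded to C6, and the methoxy group now stands on C5. Read with labels, the step is `C[O:4][C@@H:6](O)[C@@H:5]1C[O:3]1>>C[O:4][C@@H:5]1C[O:3][C@@H:6]1O`. C6-O3 forms and C5-O4 forms, while C6-O4 breaks and C5-O3 breaks. The two oxygens exchange their carbons across the link between C5 and C6.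

The forecaster reasoned that a neutral molecule with no catalyst would have to carry out both substitutions in a single transition state. It pictured each oxygen bridging the two carbons there, and it thought that orbital alignment would be poor for two displacements at once. The leaving bonds were mistakenly thought to be ordinary carbon-oxygen single bonds that would get scant help from polarization; in fact C5-O3 is a strained epoxide bond, and C6-O4 is a hemiacetal bond whose cleavage the hydroxyl group can assist. A very high barrier was therefore expected, of the kind the forecaster assumed for neutral shifts of a heteroatom between neighbouring carbons. The forecaster judged that the step should be close to thermoneutral and that the exchange should be symmetric, so a central transition state was expected. The forecaster guessed that C5-O3 would be clearly stretched at the saddle point. It expected the forming C5-O4 to be somewhat longer still, since it thought that the methoxy oxygen would arrive after the ring oxygen departs.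

The geometry comes first. In the reactant the ring bond that has to open is found with a C5-O3 distance of 1.42 Å at the reactant end of the path. The optimised saddle point, in which the reacting atoms form a ring of four atoms, shows a C5-O3 distance of 1.98 Å at the transition state. The forecast of 1.95 Å for C5-O3 came out 0.03 Å too short, which counts as a hit. The methoxy oxygen's new contact to the same carbon appears as a C5-O4 distance of 1.72 Å. On this distance, the forecast of 2.05 Å for C5-O4 came out 0.33 Å too long. For the other carbon, the calculation finds a C6-O4 distance of 1.99 Å and a C6-O3 distance of 2.44 Å.

How far has each bond come? For this question, charges are IAO charges and bond orders are Wiberg bond orders in the IAO basis, at B3LYP-D3(BJ)/def2-SVP. Of the two bonds at C5, C5-O3 has covered 71% of the way to its product bond order at the transition state, and C5-O4 has covered 52% of the way to its product bond order. At C6, C6-O4 has covered 68% of the way to its product bond order, whereas C6-O3 has covered 13% of the way to its product bond order. With the forming C5-O4 well ahead of the forming C6-O3, the exchange is less symmetric than the forecaster expected. The ring oxygen is computed as O3 with a charge of -0.39 e at the reactant end of the path and as O3 with a charge of -0.62 e at the transition state. Over all of them, on average the four forming and breaking bonds stand at 51% of their change in bond order. As to the place of the saddle point on the path, the blind forecast that the transition state would be central holds: this is a central transition state.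

The energies remain, and their convention has to be fixed: what follows is electronic energy at ωB97M-V/def2-TZVP on geometries from B3LYP-D3(BJ)/def2-SVP in the gas phase wherever nothing else is named, with each barrier counted from the minimum at the reactant end of the path. The two ends of the path are separated by a reaction energy in electronic energy between the minima at the two ends of the path at ωB97M-V/def2-TZVP//B3LYP-D3(BJ)/def2-SVP in the gas phase that comes to -1.4 kcal/mol. The height of the saddle point depends on the functional: on the geometries optimised at B3LYP-D3(BJ)/def2-SVP, the saddle point's and those of the minima on both sides, the barrier in electronic energy above the minimum at the reactant end of the path in the gas phase comes to 70.3 kcal/mol at B3LYP-D3(BJ)/def2-SVP, 82.0 kcal/mol at M06-2X/def2-TZVP and 75.6 kcal/mol at ωB97M-V/def2-TZVP. Concerning that last value, the blind forecast of 58.0 kcal/mol for the barrier in electronic energy above the minimum at the reactant end of the path at ωB97M-V/def2-TZVP//B3LYP-D3(BJ)/def2-SVP in the gas phase came out 17.6 kcal/mol too low.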